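The groups at the reacting atoms can be read off the reaction as drawn: `C1CC1[CH2:1][OH:9].C[C:7](C(F)(F)F)=[O:2]>>C1CC1[CH:1]=[O:9].C[C@H:7](C(F)(F)F)[OH:2]`. On the left, C1 bears a cyclopropyl ring, O9, H1 and one further hydrogen, and O9 carries H9. C7 bears a methyl group and a trifluoromethyl group, and a double bond joins it to O2. The step drawn here, read from left to right, is an uncatalysed transfer of two hydrogens from an alcohol to a carbonyl group.

Which molecule is which? The alcohol is `[OH:9][CH2:1]C1CC1`, with its hydroxyl group on the methylene carbon C1. Its ring has three carbon atoms and stands unchanged on both sides of the reaction. The ketone is `C[C:7](=[O:2])C(F)(F)F`, with C7 as its carbonyl carbon and O2 as its carbonyl oxygen. Both molecules are neutral as drawn, and no third molecule appears in the reaction.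

Which hydrogens change partners? Two of them do. H1 starts on carbon and is bonded to carbon again on the right: H1-C1 breaks and H1-C7 forms. H9 starts on oxygen and is bonded to oxygen again on the right: O9-H9 breaks and H9-O2 forms.

What becomes of the two carbon-oxygen bonds? In the alcohol, C1-O9 rises to a double bond. In the ketone, C7-O2 drops to a single bond.

What is new in the products? One is the aldehyde `[O:9]=[CH:1]C1CC1`, in which C1 bears the ring, one hydrogen and a double bond to O9. The other is the secondary alcohol `C[C@@H:7]([OH:2])C(F)(F)F`. Its C7 now bears four different groups and is drawn as a stereocentre of one configuration.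

Geometries from B3LYP-D3(BJ)/def2-SVP; on them electronic energies in the gas phase, barriers from the separated molecules. This step's barrier is 15.7 kcal/mol at B3LYP-D3(BJ)/def2-SVP and 25.5 kcal/mol at ωB97M-V/def2-TZVP: it moves by +9.8 kcal/mol. Among the 92 steps of its class computed alike the median move is +9.1 kcal/mol; between +8.6 kcal/mol and +9.9 kcal/mol lie eight of ten: this step lies inside that span. What to allow for on a next step of this class computed alike: 0.8 kcal/mol around the barrier at B3LYP-D3(BJ)/def2-SVP with the class's median added, as in eight of ten or more of these steps. For this step too the sum came within the allowance: 24.8 kcal/mol, 0.7 kcal/mol from its barrier at ωB97M-V/def2-TZVP; taken as it is, the barrier at B3LYP-D3(BJ)/def2-SVP misses that at ωB97M-V/def2-TZVP by 9.8 kcal/mol; this step is itself among the 92 steps counted.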